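The ring to start from is the one the reacting atoms form at the saddle point of `c1ccc([C@H:5]([CH:6]=[CH2:2])[S:8][C:3]#[N:1])nc1>>c1ccc(/[CH:5]=[CH:6]\[CH2:2][N:1]=[C:3]=[S:8])nc1`: six atoms, running S8, C3, N1, C2, C6, C5 and back to S8. On the left, C5 carries the pyridine ring, a vinyl group made of C6 and C2, and S8. S8 is joined to C3, and C3 has a triple bond to N1. On the right, N1 is bonded to C2 and C3, and C3 ends in S8. Reading across the drawing: N1-C2 forms and S8-C5 breaks. C3-S8 rises to a double bond, C5-C6 rises to a double bond, and C6-C2 drops to a single bond. N1-C3 is triple on the left and double on the right.

As drawn, from left to right, this step is a [3,3]-sigmatropic rearrangement of an allylic cyanate or thiocyanate to an isocyanate or isothiocyanate.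

The saddle point and the minima on both sides were optimised at B3LYP-D3(BJ)/def2-SVP; every other level here is a single point on those structures. Open questions for later me: how high is the barrier at the geometry's own level, what does each other level do to it, and what becomes of the reaction energy? What follows is electronic energy at B3LYP-D3(BJ)/def2-SVP in the gas phase wherever nothing else is named, with each barrier counted from the reactant at its lowest located minimum.

Shifts go down in these notes before the barriers. Start with the level that keeps the reference's name and changes the basis set: with B3LYP-D3(BJ)/def2-SVP as the reference, B3LYP-D3(BJ)/def2-TZVP//B3LYP-D3(BJ)/def2-SVP gives a barrier, counted from the reactant at its lowest located minimum, that is 1.9 kcal/mol higher, in electronic energy in the gas phase. Now another functional on that basis set: with B3LYP-D3(BJ)/def2-SVP as the reference, M06-2X/def2-TZVP//B3LYP-D3(BJ)/def2-SVP gives a barrier, counted from the reactant at its lowest located minimum, that is 10.5 kcal/mol higher, in electronic energy in the gas phase. Next, a third functional on the same basis set: with B3LYP-D3(BJ)/def2-SVP as the reference, ωB97M-V/def2-TZVP//B3LYP-D3(BJ)/def2-SVP gives a barrier, counted from the reactant at its lowest located minimum, that is 11.4 kcal/mol higher, in electronic energy in the gas phase. Then a fourth functional, back on the reference's basis set: with B3LYP-D3(BJ)/def2-SVP as the reference, ωB97X-D/def2-SVP//B3LYP-D3(BJ)/def2-SVP gives a barrier, counted from the reactant at its lowest located minimum, that is 8.4 kcal/mol higher, in electronic energy in the gas phase.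

Now the barriers themselves, same order of levels, with the reference in front: keeping the structures of the saddle point and of the minima on both sides as B3LYP-D3(BJ)/def2-SVP gave them, the barrier in electronic energy above the reactant at its lowest located minimum in the gas phase is 14.2 kcal/mol at B3LYP-D3(BJ)/def2-SVP, 16.1 kcal/mol at B3LYP-D3(BJ)/def2-TZVP, 24.7 kcal/mol at M06-2X/def2-TZVP, 25.6 kcal/mol at ωB97M-V/def2-TZVP and 22.6 kcal/mol at ωB97X-D/def2-SVP.

The other end of the path gets its own paragraph, in that order again. At the reference, the calculation has a reaction energy of -16.8 kcal/mol between the reactant and the product, each at its lowest located minimum, in electronic energy at B3LYP-D3(BJ)/def2-SVP in the gas phase. Next stands a reaction energy of -10.8 kcal/mol between the reactant and the product, each at its lowest located minimum, in electronic energy at B3LYP-D3(BJ)/def2-TZVP//B3LYP-D3(BJ)/def2-SVP in the gas phase. After that comes a reaction energy of -8.7 kcal/mol between the reactant and the product, each at its lowest located minimum, in electronic energy at M06-2X/def2-TZVP//B3LYP-D3(BJ)/def2-SVP in the gas phase, and then a reaction energy of -6.5 kcal/mol between the reactant and the product, each at its lowest located minimum, in electronic energy at ωB97M-V/def2-TZVP//B3LYP-D3(BJ)/def2-SVP in the gas phase. Closing the row is a reaction energy of -16.2 kcal/mol between the reactant and the product, each at its lowest located minimum, in electronic energy at ωB97X-D/def2-SVP//B3LYP-D3(BJ)/def2-SVP in the gas phase.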